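`Brc1ccc([C:8](c2ccc(Br)cc2)=[O+:2][O-:7])cc1.[OH2:6]`

Three bonds are at stake in this step, C8-O6, O7-H6 and O6-H6, and you can read each of them off the drawing: `Brc1ccc([C:8](c2ccc(Br)cc2)=[O+:2][O-:7])cc1.[OH2:6]>>Brc1ccc([C:8](c2ccc(Br)cc2)([O:2][OH:7])[OH:6])cc1`. The step drawn here, read from left to right, is an addition of the O-H bond of a single water or alcohol molecule across a carbonyl oxide, computed in the gas phase.

What do you have on the left-hand side? There are two molecules. The first is `[O-:7][O+:2]=[C:8](c1ccc(Br)cc1)c1ccc(Br)cc1`, and the second is water, `[OH2:6]`. Start with the first one. C8 is its central carbon, and a drawn double bond joins C8 to O2. O2 bears a formal positive charge, and its neighbour O7, the end of the chain, bears a formal negative charge. What else sits on C8? Two benzene rings, each with a bromine atom para to C8. In the water molecule, O6 is the reacting oxygen, and H6 is the one of its two hydrogens that moves.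

And on the right-hand side? There is one molecule, `[OH:7][O:2][C:8]([OH:6])(c1ccc(Br)cc1)c1ccc(Br)cc1`, and it carries no formal charge. What is new in it? The bond C8-O6 forms, joining the water oxygen to the central carbon. Where does H6 end up? On the far oxygen: O7-H6 is a new bond, and O6-H6 breaks. The other hydrogen of the water stays on O6, which gives a hydroxyl group on C8. C8-O2 drops to a single bond. C8 has four single bonds in the product, and O7 with H6 closes a hydroperoxide group, so one carbon bears both a hydroxyl group and that hydroperoxide group.

Both reaction energies are taken between the separate, relaxed molecules of the two sides, the reactant side's energy being taken off the product side's; the class is one in which two molecules become one; the geometries, the harmonic frequencies and the energies all come from one level, B3LYP-D3(BJ)/def2-SVP in the gas phase; 298.15 K, every species an ideal gas at 1 atm. For this step the calculation gives a reaction energy of -40.5 kcal/mol in electronic energy and of -27.5 kcal/mol in free energy: its correction is +13.0 kcal/mol. By itself the entropy term is +10.4 kcal/mol: of two molecules' translation and rotation only one molecule's is left in the product; beside the entropy term stands +2.6 kcal/mol of zero-point energy and thermal enthalpy. Leaving the class aside and counting all 22,021 computed steps in which two molecules become one, none larger than 28 non-hydrogen atoms, the median of the corrections is +18.1 kcal/mol and four in five fall between +16.1 kcal/mol and +19.7 kcal/mol; so a step of no known class is estimated by its electronic reaction energy plus 18.1 kcal/mol, with 2.0 kcal/mol as the margin. That count is mostly of cycloadditions, though, and a whole class of any kind can lie outside its margin, often at about 15 kcal/mol. Among 95 counted steps of this class the median correction is +15.4 kcal/mol; +13.6 kcal/mol to +16.6 kcal/mol holds four in five; the step told here stands under that range. With the class known, add 15.4 kcal/mol to a further step's electronic reaction energy to get the one in free energy, with a margin of 1.8 kcal/mol (how far that range reaches from its median); a margin here is on the correction alone, not on the reaction energy's own accuracy. On this step the coarser rule gives -22.4 kcal/mol against -27.5 kcal/mol computed: 5.1 kcal/mol apart, outside the coarser rule's margin of 2.0 kcal/mol. By the class's median, -40.5 kcal/mol plus 15.4 kcal/mol, the estimate for this step is -25.1 kcal/mol: a gap of 2.4 kcal/mol to the computed -27.5 kcal/mol, outside the class's margin of 1.8 kcal/mol; the nearer estimate is the class's.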